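The bonds at stake in `C[C:2]1(C)[N:1]=[N:4][C:3](c2ccoc2)(c2ccoc2)[S:8]1>>C[C:2](C)=[S+:8][C-:3](c1ccoc1)c1ccoc1.[N:1]#[N:4]` are these: C2-N1 and N4-C3 break, C2-S8 rises to a double bond and N1-N4 rises to a triple bond. The step drawn here, read from left to right, is a loss of dinitrogen from a 2,5-dihydro-1,3,4-thiadiazole to a reactive thiocarbonyl ylide, which goes on to a thiirane in the Barton-Kellogg olefination. The reactant is a neutral five-membered ring of C2, N1, N4, C3 and S8, in which N1 and N4 share a double bond and carry no substituent. S8 stands between the two ring carbons, bonded to C2 and to C3. C2 bears two methyl groups beside its bonds to N1 and S8. C3 bears two furan rings beside its bonds to N4 and S8. Each furan is attached through a ring carbon separated from the furan oxygen by one further ring carbon, and the two furan rings are alike as drawn. The drawing puts no hydrogen on C2, C3, N1, N4 or S8. The products are two separate molecules. The smaller is dinitrogen, built from N1 and N4 alone. The larger is an open three-atom chain of C2, S8 and C3, in which S8 bears a formal positive charge and C3 a formal negative charge. On geometries from B3LYP-D3(BJ)/def2-SVP throughout: electronic energies in the gas phase, with barriers from the reactant at its lowest located minimum. 22.2 kcal/mol at B3LYP/def2-SVP, 20.7 kcal/mol at B3LYP-D3(BJ)/def2-SVP: this step's barrier moves by -1.5 kcal/mol between the two. In its class the 36 steps computed alike have a median move of -0.9 kcal/mol; between -2.2 kcal/mol and -0.3 kcal/mol fall eight of ten moves: this step lies inside that span. The median move of the class, -0.9 kcal/mol, falls short of the allowance in size, so the allowance weighs more; take the barrier at B3LYP/def2-SVP of a next step computed alike and add the median of its class; the barrier at B3LYP-D3(BJ)/def2-SVP should lie within 1.3 kcal/mol of that: no fewer than eight of ten counted steps lay within the allowance. If nothing is added, this step's barrier at B3LYP/def2-SVP is 1.5 kcal/mol off the one at B3LYP-D3(BJ)/def2-SVP; the class's median added gives a sum of 21.3 kcal/mol, 0.6 kcal/mol away: within the allowance. This step is one of the 36 steps counted.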